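The reactant `O=C1[C@@H]2C[C@@H:3]2[O:4][CH2:5]1` is a bicyclic ketone in which a cyclopropane shares one edge with an oxygen-containing five-membered ring. The ring oxygen O4 is flanked by two carbons that each bear a hydrogen. C5 is a methylene carbon bonded to O4 on one side and to the carbonyl carbon on the other, and it carries H5. C3 is a cyclopropane carbon bonded to O4, and it carries H3. In the step considered, C5-H5 breaks, C3-H3 breaks and the new bond H5-H3 forms, so that `[H][H]` leaves the skeleton. The reacting atoms H5, C5, O4, C3 and H3 make up a ring of five atoms at the transition state. The remaining fragment `[O-]C1=[CH:5][O+:4]=[C:3]2C[C@@H]12` is drawn with a positive formal charge on O4, a double bond from O4 to C3, a double bond from C5 to the former carbonyl carbon, and a negative formal charge on the former carbonyl oxygen, which ends singly bonded.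

From the structures alone, the forecaster reasoned that a product with separated charges should lie high above the neutral ketone. It therefore expected a late transition state. The forecaster thought that the two hydrogens would play different roles, with H5 expected to leave as a proton from the carbon next to the carbonyl group and H3 expected to leave as a hydride from the oxygen-bearing carbon. On that reasoning it expected C5-H5 to change before H5-H3, and it expected the path through its single saddle point to run in two stages. The forecaster also argued that loss of hydrogen from saturated carbons should carry a very high barrier, and that the cost of the product would push it up further.

The path is now followed from the reactant end. For what comes next, the level is B3LYP-D3(BJ)/def2-SVP in the gas phase and the energies are given in electronic energy, unless something else is named; a barrier is counted from the minimum at the reactant end of the path; the bond orders are of Wiberg's kind, in the IAO basis. The thing to look at near the start of the bond-changing stretch is the position of the two hydrogens between their carbons and each other: at 27% of the stretch of the path in which the bonds change the electronic energy at B3LYP-D3(BJ)/def2-SVP in the gas phase is 85.8 kcal/mol above the minimum at the reactant end of the path, with H5-H3 at 1.17 Å (bond order 0.26), C3-H3 at 1.38 Å (0.65), C5-H5 at 1.53 Å (0.60).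

Where does the top of the path lie? In the calculation, the transition state comes at 48% of the stretch of the path in which the bonds change. The climb to that point comes out as a 94.3 kcal/mol barrier in electronic energy above the minimum at the reactant end of the path at B3LYP-D3(BJ)/def2-SVP in the gas phase. On the same geometries the calculation gives a 101.8 kcal/mol barrier in electronic energy above the minimum at the reactant end of the path at ωB97M-V/def2-TZVP//B3LYP-D3(BJ)/def2-SVP in the gas phase. On the height, the blind forecast of 105.0 kcal/mol for the barrier in electronic energy above the minimum at the reactant end of the path at B3LYP-D3(BJ)/def2-SVP in the gas phase came out 10.7 kcal/mol too high. On the position of the saddle point, the blind forecast that the transition state would be late holds: judged by how far the bond changes have come, the transition state is late.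

Do the two hydrogens leave their carbons one after the other? At the saddle point the calculation finds that at the transition state, C5-H5 and C3-H3 are about equally far along. On the sequence, the blind forecast that C5-H5 would change before H5-H3 along the path has the numbers leaning in its favour: they put C5-H5 ahead early in the stretch, though not by enough on every measure for a firm call. On the number of stages, the forecast that the path would run in two stages does not hold: along the path the bonds change in one stage.

What remains is to see how the departing pair of hydrogens stands relative to C3 and C5 near the product end of the stretch: at 95% of the stretch of the path in which the bonds change the electronic energy at B3LYP-D3(BJ)/def2-SVP in the gas phase is 87.8 kcal/mol above the minimum at the reactant end of the path, with H5-H3 at 0.79 Å (bond order 0.91), C3-H3 at 2.05 Å (0.08), C5-H5 at 2.27 Å (0.06).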